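What lay in front of the forecaster was short: the structures, the bonds that change, the level, the medium and what was asked. It saw no energy, no length and no bond order from the calculation. The step as drawn is `Fc1ccccc1[C:3](=[CH2:7])/[CH:6]=[CH:10]\[CH:1]=[CH:2]/[CH3:4]>>Fc1ccccc1/[C:3]([CH3:7])=[CH:6]/[CH:10]=[CH:1]\[CH:2]=[CH2:4]`. The step drawn here, read from left to right, is a [1,7]-sigmatropic hydrogen shift. In the drawing, C4 is a methyl carbon on C2, and C7 is a methylene carbon on C3. C3 also bears the fluorophenyl ring. H4-C4 breaks and H4-C7 forms. Along the chain, C4-C2, C1-C10 and C6-C3 each rise to a double bond, while C2-C1, C10-C6 and C3-C7 each drop to a single bond.

That much anyone can read. What has to be known beyond it? Three things: how high the saddle stands, how long the two partial bonds to H4 are at that point, and where the saddle sits between the two ends.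

The forecaster reasoned that the long chain could bring its two ends close with ease. In the forecaster's view the aryl group on C3 would take no part in making or breaking bonds. The barrier should therefore stand roughly where an unsubstituted chain would put it, perhaps somewhat above. The forecaster argued that a transfer between two carbons would be nearly symmetric. It expected H4-C4 to be a touch shorter than H4-C7. The forecaster concluded that the saddle would be central.

Before any height can be trusted, one question comes up: how many stages does the path have? The path has a single stage. An energy also needs its terms fixed. The level is PBE0-D3(BJ)/def2-TZVP//B3LYP-D3(BJ)/def2-SVP in the gas phase and the energies are given in free energy (low modes after Grimme, 1 atm), unless something else is named; a barrier is counted from the reactant at its lowest located minimum. What does the climb cost, and how firmly does that answer stand across methods? On the geometries optimised at B3LYP-D3(BJ)/def2-SVP, the saddle point's and those of the minima on both sides, the barrier in free energy (low modes after Grimme, 1 atm) above the reactant at its lowest located minimum in the gas phase comes to 18.4 kcal/mol at B3LYP-D3(BJ)/def2-SVP, 20.7 kcal/mol at B3LYP/6-31G(d), 20.5 kcal/mol at ωB97X-D/def2-SVP, 22.7 kcal/mol at ωB97X-D/def2-TZVP and 18.4 kcal/mol at PBE0-D3(BJ)/def2-TZVP. The blind forecast of 24.0 kcal/mol for the barrier in free energy (low modes after Grimme, 1 atm) above the reactant at its lowest located minimum at PBE0-D3(BJ)/def2-TZVP//B3LYP-D3(BJ)/def2-SVP in the gas phase was 5.6 kcal/mol too high.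

Does a surrounding medium move this answer? Going from the gas phase to the SMD (solvation model based on density) continuum model of acetonitrile at B3LYP-D3(BJ)/def2-SVP, in electronic energy, moves the barrier, counted from the reactant at its lowest located minimum, by 0.3 kcal/mol, which counts as about the same, and going from the gas phase to the SMD (solvation model based on density) continuum model of toluene at B3LYP-D3(BJ)/def2-SVP, in electronic energy, moves the barrier, counted from the reactant at its lowest located minimum, by 0.1 kcal/mol, which counts as about the same. What separates the two sides of the step? The calculation assigns them a reaction energy of -3.7 kcal/mol in free energy (low modes after Grimme, 1 atm) between the separate, relaxed molecules of the two sides at PBE0-D3(BJ)/def2-TZVP//B3LYP-D3(BJ)/def2-SVP in the gas phase.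

Now the geometry, and each bond to H4 needs a reference length. The path begins with an H4-C4 distance of 1.10 Å at the reactant end of the path and ends with an H4-C7 distance of 1.10 Å at the product end of the path. What about the saddle itself? The optimised structure has an H4-C7 distance of 1.37 Å at the transition state. The forecast of 1.45 Å for H4-C7 was 0.08 Å too long, which counts as a hit. Its partner comes with an H4-C4 distance of 1.35 Å. The forecast of 1.37 Å for H4-C4 was 0.02 Å too long, which counts as a hit. H4-C7 at the transition state, 1.37 Å, and H4-C4, 1.35 Å, are about the same.

Distances still leave the electrons unaccounted for, and a second measure has to be defined. The charges are IAO charges and the bond orders are of Wiberg's kind, in the IAO basis, at B3LYP-D3(BJ)/def2-SVP. The two bonds to H4 show an H4-C7 bond order of 0.44 at the transition state and an H4-C4 bond order of 0.47. What is the chain doing at that moment? The transition state has a C4-C2 bond order of 1.35, a C1-C10 bond order of 1.40 and a C6-C3 bond order of 1.39. The remaining three chain bonds come to a C2-C1 bond order of 1.47, a C10-C6 bond order of 1.44 and a C3-C7 bond order of 1.34.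

Does the migrating atom carry charge across? The calculation has a charge of 0.15 e on H4 at the reactant end of the path and a charge of 0.16 e on H4 at the transition state. At the methyl end the pair is a charge of -0.39 e on C4 at the reactant end of the path and a charge of -0.33 e on C4 at the transition state. At the methylene end the pair is a charge of -0.27 e on C7 at the reactant end of the path and a charge of -0.33 e on C7 at the transition state.

One question is left: how far has each bond to H4 come? H4-C7 has made 48% of its change in bond order, and H4-C4 has made 51% of its change in bond order. On average the two forming and breaking bonds stand at 49% of their change in bond order. The blind forecast that the transition state would be central holds: the saddle point is central.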